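Start with the bonds to make and break in `C[C:1](N)([NH2:4])[CH2:9][C:3](N)=[CH2:8]>>N[C:3]([CH3:8])=[CH2:9].[H]/[N:4]=[C:1](\C)N`. In this step a carbon-hydrogen bond forms, a carbon-carbon bond breaks, a hydrogen-nitrogen bond breaks, a carbon-carbon single bond becomes a double bond, a carbon-nitrogen single bond becomes a double bond and a carbon-carbon double bond becomes a single bond; the steps of its class, steps that start from one molecule, taken from two public data sets and computed anew, all share this pattern of bonds between the same elements. In the steps of one class the same bonds change and the same ones share an atom; the members have at most 10 non-hydrogen atoms.

The reactant is one open-chain molecule in which the methylene C9 links C1 and C3. C1 is a saturated carbon with four substituents: a methyl group, an unlabelled amino group, the amino group of N4, and C9. C3 carries its own amino group, C9, and a double bond to the terminal methylene C8. H4 is one of the two hydrogens on N4. H4 moves from N4 to C8: N4-H4 breaks and C8-H4 forms. C1-C9 also breaks, which cuts the molecule into two products. At the saddle point the reacting atoms C1, N4, H4, C8, C3 and C9 form a ring of six atoms. In the product from the C3 side, C3-C9 rises to a double bond and C8-C3 drops to a single bond, with C8 now a methyl carbon and C9 a terminal methylene. In the product from the C1 side, C1-N4 rises to a double bond, and N4 now bears one hydrogen.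

Electronic energies in the gas phase, barriers from the minimum at the reactant end of the path; both levels on geometries from B3LYP-D3(BJ)/def2-SVP. 46.6 kcal/mol at M06-2X/def2-TZVP, 47.5 kcal/mol at ωB97M-V/def2-TZVP: this step's barrier moves by +0.9 kcal/mol between the two. Eight of ten of the 62 steps of its class computed alike show a move between -0.2 kcal/mol and +2.1 kcal/mol, with a median of +1.4 kcal/mol: this step lies inside that span. The class's median move, +1.4 kcal/mol, is smaller than the allowance, so it is the allowance that counts; for a next step computed alike expect the barrier at ωB97M-V/def2-TZVP within 1.6 kcal/mol of its barrier at M06-2X/def2-TZVP plus the class's median: eight of ten or more of the counted steps lay inside. With nothing added this step's barriers at M06-2X/def2-TZVP and at ωB97M-V/def2-TZVP lie 0.9 kcal/mol apart; adding the median gives 48.0 kcal/mol and leaves 0.5 kcal/mol: within the allowance. This step is itself among the 62 steps counted.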